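How far along its path does the saddle point of this step lie, and where does that stand among steps of its own kind?

Take the reaction as drawn, `COC(=O)C[C:5]#[N+:8][S-:9].CS/[CH:3]=[CH:1]/C>>COC(=O)C[C:5]1=[N:8][S:9][C@@H:1](C)[C@@H:3]1SC`, and look at what sits on the reacting atoms. The molecule on the left, `COC(=O)C[C:5]#[N+:8][S-:9]`, ends in a row of three atoms: C5, N8 and S9. C5 and N8 are joined by a triple bond, and N8 is joined to S9 by a single bond. N8 carries a formal positive charge and S9 a formal negative one, and S9 has no other substituent. C5 bears a methylene group, and that methylene is attached to the carbonyl carbon of a methyl ester group. So the ester group stands one carbon away from the reacting end of the chain.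

The partner, `C/[CH:1]=[CH:3]/SC`, is an alkene whose double bond joins C3 and C1. Each of these two carbons carries one hydrogen. C3 bears a methylsulfanyl group, attached through its sulfur, and C1 bears a methyl group.

As drawn, from left to right, this step is a 1,3-dipolar cycloaddition of a nitrile sulfide to an alkene.

Now let us follow the atoms. The row of three from the nitrile sulfide meets the two alkene carbons, one at each end. C5 meets C3, the carbon with the methylsulfanyl group, and C5-C3 forms. S9 meets C1, the carbon with the methyl group, and S9-C1 forms. These are the two new bonds, and both belong to the same step. C5-N8 drops to a double bond, and C3-C1 drops to a single bond. Every atom of both partners stays in the product, and the formal charges on N8 and S9 are gone from the drawing.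

The product, `COC(=O)C[C:5]1=[N:8][S:9][C@@H:1](C)[C@@H:3]1SC`, holds a five-membered ring of three carbons, one nitrogen and one sulfur. Going round it, you pass C5, N8, S9, C1 and C3, and then return to C5. The methylene with its ester group stays on C5, outside the ring. The methylsulfanyl group stays on C3 and the methyl group on C1, and both of these carbons are drawn as stereocentres, each with its hydrogen.

Counted from the complex of the two partners, the energies are electronic, at B3LYP-D3(BJ)/def2-SVP in the gas phase; how far a bond has come is measured by the share made of its change in Wiberg bond order from end to end of the path. This step's barrier is 15.3 kcal/mol and its reaction energy -36.1 kcal/mol. The saddle point in numbers: C5-C3 2.22 Å (bond order 0.29) and S9-C1 2.77 Å (bond order 0.25). At the saddle point the two forming bonds have come 28% of their way on the mean; its class, 410 steps computed alike, has a median of 27%, with eight of ten from 22% to 32%: this step lies inside that span. Of these steps the half with a reaction energy of -33.6 kcal/mol or under has its saddle points at a median of 26%, the other half at 29%: in this class the bonds have come less far at the saddle points of the more downhill steps; this step is of the more downhill half. Beside two other classes computed alike, from the most downhill on, each with its median reaction energy and the median of how far the bonds have come at its saddle points: this step's class, 410 steps: -33.6 kcal/mol, 27%; a propargyl Claisen-type [3,3]-sigmatropic rearrangement to an allene, 120 steps: -24.9 kcal/mol, 38%; a Diels-Alder reaction of an azine with an alkene, 210 steps: -7.0 kcal/mol, 42%. With the geometries unchanged, a better level, ωB97M-V/def2-TZVP, gives this step a reaction energy of -44.2 kcal/mol. At ωB97M-V/def2-TZVP the median reaction energy for this step's class would be about -44 kcal/mol in place of -33.6 kcal/mol. At ωB97M-V/def2-TZVP the median reaction energy for the Diels-Alder reaction of an azine with an alkene would be about -13 kcal/mol in place of -7.0 kcal/mol.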